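Which bonds change in `CC(C)(C)OC(=O)[C@H:4]([C:7]#[CH:5])[O:6][S:2]C>>CC(C)(C)OC(=O)[CH:4]=[C:7]=[CH:5][S@@:2](C)=[O:6]`, and what stands at the reacting atoms on each side?

The bond C5-S2 has to form and the bond C4-O6 has to break. As drawn, from left to right, this step is a [2,3]-sigmatropic rearrangement of a propargylic sulfenate to an allenyl sulfoxide.

The reactant, `[CH:5]#[C:7][C@H:4]([O:6][S:2]C)C(=O)OC(C)(C)C`, is a tert-butyl ester. Its carbonyl carbon is bonded to C4, a stereocentre that also carries one hydrogen, the alkyne carbon C7 and O6. C7 is triply bonded to C5, the terminal alkyne carbon, which carries one hydrogen. O6 is singly bonded to S2, and S2 carries a methyl group and has two single bonds.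

The product, `C[S@@:2](=[O:6])[CH:5]=[C:7]=[CH:4]C(=O)OC(C)(C)C`, is an allene with the ester group at one end and a sulfoxide at the other. C4, C7 and C5 make up the allene chain: C4 carries one hydrogen and the ester group, and C5 carries one hydrogen and S2. S2 is the drawn stereocentre of the product, bonded to the methyl carbon, C5 and O6.

As drawn, C7-C4 rises to a double bond, C5-C7 drops from a triple to a double bond, and O6-S2 rises to a double bond. At the transition state, C4, C7, C5, S2 and O6 form a ring of five atoms.

By reaction energy is meant the difference between the reactant and the product, each at its lowest located minimum; the geometries come from B3LYP-D3(BJ)/def2-SVP and stay the same at both levels; the energies are electronic, in the gas phase. The reaction energy of this step is 0.9 kcal/mol at B3LYP-D3(BJ)/def2-SVP, -6.5 kcal/mol at ωB97M-V/def2-TZVP: the reaction energy shifts by -7.4 kcal/mol; the two levels give the reaction energy opposite signs. Within the class, over 89 counted steps, shifts run from -9.2 kcal/mol to -6.7 kcal/mol in eight cases of ten, with a median of -7.8 kcal/mol; this step, one of those counted, lies inside that span. For a further step of this class, the class's rule gives its reaction energy at ωB97M-V/def2-TZVP as the one at B3LYP-D3(BJ)/def2-SVP less 7.8 kcal/mol, give or take 1.4 kcal/mol (how far the span above reaches from its median); that margin is on the change of level alone. On this step: 0.9 kcal/mol less 7.8 kcal/mol gives -6.9 kcal/mol, where ωB97M-V/def2-TZVP gives -6.5 kcal/mol; the difference, 0.4 kcal/mol, is inside the margin.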